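Which bonds have to be made and broken in `C[O:8]/[CH:2]=N\C[CH:3]=[O:7]>>C[O:8][CH:3]1CN=[CH:2][O:7]1`, and where does the barrier of this step stand among its like in two kinds of calculation? This step is classed by the bonds that change in it: two carbon-oxygen bonds form, a carbon-oxygen bond breaks and a carbon-oxygen double bond becomes a single bond; the other members are steps that start from one molecule, taken from two public data sets and computed anew, that share this pattern. In the steps of one class the same bonds change and the same ones share an atom; the members have at most 10 non-hydrogen atoms. C3-O8 forms and C2-O7 forms, C2-O8 breaks, and C3-O7 drops to a single bond. The reactant is a neutral open chain with an aldehyde group at one end and a methoxy-bearing imine carbon at the other. C3 is the aldehyde carbon: it carries one hydrogen, its double bond to O7, and a methylene group. That methylene group links the chain to a nitrogen, and the nitrogen is double-bonded to C2. C2 carries one hydrogen and O8, which bears the methyl group. As drawn, O8 and the methylene group stand on the same side of the double bond at C2. At the saddle point the reacting atoms C2, O7, C3 and O8 form a ring of four atoms. The product holds a new five-membered ring made of C3, the methylene carbon, the nitrogen, C2 and O7. In it C3 bears the methoxy group, and O7 bridges C3 and C2. Both barriers are electronic energies in the gas phase, counted from the minimum at the reactant end of the path, on geometries from B3LYP-D3(BJ)/def2-SVP. The barrier of this step: 66.7 kcal/mol at M06-2X/def2-TZVP; 62.9 kcal/mol at ωB97M-V/def2-TZVP; the move, -3.8 kcal/mol. That move has a median of -3.0 kcal/mol in its class (72 steps computed alike) and runs from -3.9 kcal/mol to -2.4 kcal/mol in eight of ten: this step lies inside that span. For a next step computed alike expect the barrier at ωB97M-V/def2-TZVP within 0.9 kcal/mol of its barrier at M06-2X/def2-TZVP plus the class's median: the sum lay that near in eight of ten or more of the steps counted. This step's own barriers, 66.7 kcal/mol at M06-2X/def2-TZVP and 62.9 kcal/mol at ωB97M-V/def2-TZVP, differ by 3.8 kcal/mol; adding the median gives 63.7 kcal/mol and leaves 0.8 kcal/mol: within the allowance. This step is one of the 72 steps counted.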